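`CC[C:5]#[N+:9][O-:2].[CH2:4]=[S:6]`

Five atoms make up the ring in which the bonds change: C5, N9, O2, C4 and S6. Three of them come from one reactant and two from the other. The reaction as drawn is `CC[C:5]#[N+:9][O-:2].[CH2:4]=[S:6]>>CC[C:5]1=[N:9][O:2][CH2:4][S:6]1`. As drawn, from left to right, this step is a 1,3-dipolar cycloaddition of a nitrile oxide to a thiocarbonyl group. One reactant, `CC[C:5]#[N+:9][O-:2]`, is a chain of three heavy atoms, C5, N9 and O2, with an ethyl group on C5. C5 is joined to N9 by a triple bond, N9 bears a formal positive charge, and O2 at the other end of the chain bears a formal negative charge. The other reactant, `[CH2:4]=[S:6]`, has two heavy atoms, the methylene carbon C4 and the sulfur S6, joined by a double bond. Two bonds form, C5-S6 and O2-C4, so each end of the chain is joined to one atom of the other reactant and a ring closes. In the same step S6-C4 drops to a single bond. C5-N9, drawn triple on the left, is drawn double on the right. The product, `CC[C:5]1=[N:9][O:2][CH2:4][S:6]1`, carries no formal charges; its ring runs C5, N9, O2, C4, S6 and back to C5, and the ethyl group stays outside the ring.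

Numbers along the path need a common footing. What follows is electronic energy at B3LYP-D3(BJ)/def2-SVP in the gas phase, with each barrier counted from the complex of the two partners, wherever nothing else is named. Bond orders are Wiberg bond orders in the IAO basis and charges are IAO charges. The distances to watch are those of the two pairs that must bond, C5 with S6 and O2 with C4. At 3% of the stretch of the path in which the bonds change, the electronic energy at B3LYP-D3(BJ)/def2-SVP in the gas phase is 1.5 kcal/mol above the complex of the two partners, with C5-S6 at 2.79 Å (bond order 0.08), O2-C4 at 2.56 Å (0.10). Where on the path does the transition state lie? The transition state lies at 32% of the stretch of the path in which the bonds change. How high does it stand? The calculation finds a barrier of 3.7 kcal/mol at B3LYP-D3(BJ)/def2-SVP in the gas phase, in electronic energy, above the complex of the two partners. Beside it stands a barrier of 5.2 kcal/mol at ωB97M-V/def2-TZVP//B3LYP-D3(BJ)/def2-SVP in the gas phase, in electronic energy, above the complex of the two partners. How far have the two forming bonds changed at that point? At the transition state the two forming bonds stand, on average, at 22% of their change in bond order; under 40% counts as early and over 60% as late, so it is early; the per cent of the stretch measures something else, the place on the way. The path runs in one stage. Past the transition state the same two pairs, C5 with S6 and O2 with C4, are the ones to look at. At 50% of the stretch of the path in which the bonds change, the electronic energy at B3LYP-D3(BJ)/def2-SVP in the gas phase is 0.9 kcal/mol above the complex of the two partners, with C5-S6 at 2.33 Å (bond order 0.47), O2-C4 at 2.05 Å (0.45). The point at 50% of that stretch is not the path's end: its energy stands 38.4 kcal/mol above the minimum at the product end of the path. The step has a -37.5 kcal/mol reaction energy at B3LYP-D3(BJ)/def2-SVP in the gas phase, in electronic energy, between the minima at the two ends of the path.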